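Start with what sits around the reacting atoms in `Fc1c(F)c(F)c([C:1](=[O:7])[CH2:5][B:6]2OCCCO2)c(F)c1F>>Fc1c(F)c(F)c([C:1]([O:7][B:6]2OCCCO2)=[CH2:5])c(F)c1F`: the carbonyl carbon C1 carries a pentafluorophenyl ring, and the neighbouring carbon C5 is a methylene that carries the boron B6. The step drawn here, read from left to right, is a 1,3-shift of boron from carbon to oxygen in an alpha-boryl ketone. Both ortho positions of that ring bear fluorine, as do both meta positions and the para position. C5 has four neighbours: two hydrogens, C1 and B6. B6 has three neighbours: C5 and two oxygens. The boron heterocycle is six-membered: two oxygens, three methylene carbons, one boron. O7 is the carbonyl oxygen, double-bonded to C1 and bonded to nothing else. Now the changes, bond by bond. B6-C5 breaks. B6-O7 forms, joining the boron to the carbonyl oxygen of the same molecule. C1-O7 drops to a single bond. C5-C1 rises to a double bond. New in the product are an alkene, with C5 as its terminal methylene end and C1 as the carbon bearing the aryl ring and O7, and a boron surrounded by three oxygens, with O7 as the bridge between B6 and C1. The two barriers are taken from the reactant at its lowest located minimum; one level serves throughout, B3LYP-D3(BJ)/def2-SVP in the gas phase, for geometries and harmonic frequencies too; in this class one molecule passes through the saddle point. A barrier with zero-point energy is the electronic barrier plus the change in the energy that vibrations retain at absolute zero. A correction of -1.6 kcal/mol leads from this step's barrier of 30.3 kcal/mol in electronic energy to 28.7 kcal/mol with zero-point energy. A median correction of -1.4 kcal/mol comes from 88 counted steps of the class; the range -2.0 kcal/mol to -0.1 kcal/mol covers four of five; the step told here lies inside that range. Expect a further step's barrier with zero-point energy to be its electronic barrier less 1.4 kcal/mol, with a margin of 1.3 kcal/mol, as in at least four of five counted steps of the class. The rule's answer for this step is 28.9 kcal/mol, the calculated barrier 28.7 kcal/mol; they part by 0.2 kcal/mol: inside the margin.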